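To make and to break, reading `C[Si](C)(C)O/[CH:6]=[CH:9]/[O:3][CH2:1][C:8]#[CH:2]>>C[Si](C)(C)O[C@H:6]([CH:2]=[C:8]=[CH2:1])[CH:9]=[O:3]` from left to right: C6-C2 forms, O3-C1 breaks.

The step drawn here, read from left to right, is a propargyl Claisen-type [3,3]-sigmatropic rearrangement to an allene.

The reactant is an open chain with an alkene at its centre, and each alkene carbon bears one hydrogen and one oxygen. C6 carries the oxygen of a trimethylsilyl ether: that oxygen links C6 to silicon, and the silicon bears three methyl groups. C9 carries O3, and the two oxygens stand trans across the alkene as drawn. O3 is an ether oxygen whose other neighbour is C1, a methylene carbon. C1 is bonded to C8, the inner carbon of a terminal alkyne, and C2 is the outer carbon, with one hydrogen on it.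

The chain of reacting atoms runs C6, C9, O3, C1, C8, C2. Its two ends, C6 and C2, are the pair to be joined, and O3-C1 is the middle bond of that chain. The other bonds of the chain change order. C9-O3 rises to a double bond, and C1-C8 rises to a double bond. C6-C9 drops to a single bond, and C8-C2 drops from triple to a double bond. At the saddle point these reacting atoms form a ring of six atoms. The silyl ether stays on C6, and the bonds to silicon are the same on both sides.

The product, `[CH2:1]=[C:8]=[CH:2][C@H:6]([CH:9]=[O:3])O[Si](C)(C)C`, is new in three places: C6 is now a saturated carbon holding hydrogen, the silyl ether oxygen, C9 and C2, a stereocentre drawn in one configuration; C9 and O3 make an aldehyde group; and C2, C8 and C1 make an allene with C1 as its methylene end.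

B3LYP-D3(BJ)/def2-SVP for energies, geometries and harmonic frequencies alike, an ideal gas at 298.15 K and 1 atm; in this class one molecule passes through the saddle point, and barriers count from the reactant at its lowest located minimum. Added here are the changes in zero-point energy and thermal enthalpy and the entropy term, which is minus the temperature times the change in entropy. The barrier goes from 22.6 kcal/mol in electronic energy to 22.8 kcal/mol in free energy: by +0.2 kcal/mol. By itself the entropy term is +2.4 kcal/mol: on one molecule's way to the saddle point, translation and nearly all rotation stay as they were. 177 reactions of the class are counted: their median correction is -0.6 kcal/mol, and four of five run from -1.4 kcal/mol to +0.5 kcal/mol; here it lies inside that range. Taking 0.6 kcal/mol off the electronic barrier of each of these reactions gave the one in free energy to within 1.1 kcal/mol in at least four cases in five: the margin to keep. Here: 22.6 kcal/mol less 0.6 kcal/mol leaves 22.0 kcal/mol, against 22.8 kcal/mol computed: 0.8 kcal/mol apart, inside the margin.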